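I start where the forecaster started. Its first thought on seeing the structures: the forecaster pictured a thermal cycloaddition in which the three-nitrogen unit adds across the carbon-carbon double bond in one pass.

Let me fix the drawing for myself. The whole step is `Fc1cccc([N:6]=[N+:5]=[N-:3])c1.C[C:8](C)=[CH2:7]>>C[C:8]1(C)[N:6](c2cccc(F)c2)[N:5]=[N:3][CH2:7]1`. Names next: partner A is `[N-:3]=[N+:5]=[N:6]c1cccc(F)c1`, which bears N3, N5 and N6, and partner B is `[CH2:7]=[C:8](C)C`, which bears C7 and C8. N6 carries the fluorinated aryl ring. N3 is the free end of the three-nitrogen chain. C8 carries two methyl groups. C7 is the methylene end. N6-C8 forms. N3-C7 forms. The product as drawn is a ring of five atoms, with both methyl groups still on C8.

Now the forecaster's chain of thought, step by step. The forecaster reasoned that the two methyl groups on C8 push electron density toward the methylene carbon. It reasoned that this carbon should reach for the terminal nitrogen, the end of the chain that it thought poorer in electrons. The aryl-bearing nitrogen would then pair with the substituted carbon. The forecaster thought that the same two methyl groups should get in the way of that second approach. The bond to the terminal nitrogen should therefore be the shorter of the two at the saddle point, and the bond to the substituted carbon should be noticeably longer.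

On the look of the saddle point, the forecaster argued from its own distances. Both should be much longer than the finished single bonds, yet both should lie inside van der Waals contact. The forecaster judged that such a geometry would be neither early nor late, and it guessed central.

On the barrier, the forecaster assumed moderate activation for this pairing. It thought that the fluorine should pull the orbitals of the nitrogen partner down a little. It thought that the methyl groups should push the orbitals of the alkene up. Both effects would help the match, while the hindrance at the substituted carbon was expected to take part of that help back. The forecaster counted from the weakly bound complex, with zero-point correction.

That is the forecast. Now I go through the computed saddle point, one item at a time.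

Geometry comes before anything else. I take the bond at the substituted carbon. The optimised saddle point has an N6-C8 distance of 2.26 Å at the transition state. On this distance, the forecast of 2.40 Å for N6-C8 was 0.14 Å too long, which counts as a hit. The finished bond gives me a scale, namely an N6-C8 distance of 1.49 Å at the product end of the path.

I move to the methylene end. There the calculation finds an N3-C7 distance of 2.06 Å at the transition state. The forecast of 2.15 Å for N3-C7 was 0.09 Å too long, which counts as a hit. The scale for this one is an N3-C7 distance of 1.47 Å at the product end of the path.

Side by side, N6-C8 at the transition state, 2.26 Å, is longer than N3-C7, 2.06 Å.

How far have the bonds come? I need a convention for that: by bond order is meant the Wiberg bond order in the IAO basis, by charge the IAO charge, at B3LYP-D3(BJ)/def2-SVP. At the carbon with the methyl groups, N6-C8 has covered 28% of the way to its product bond order at the transition state. At the other end, N3-C7 has covered 41% of the way to its product bond order. Over the pair, on average the two forming bonds stand at 34% of their change in bond order. As to where the saddle point sits on the path, the blind forecast that the transition state would be central does not hold: this is an early transition state.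

What remains is the height. A word on bookkeeping: energies are given in electronic energy with zero-point energy at ωB97M-V/def2-TZVP//B3LYP-D3(BJ)/def2-SVP in the gas phase, unless something else is named, and a barrier is counted from the complex of the two partners. The climb comes out as a barrier in electronic energy with zero-point energy above the complex of the two partners at ωB97M-V/def2-TZVP//B3LYP-D3(BJ)/def2-SVP in the gas phase that comes to 25.6 kcal/mol. Against that number, the blind forecast of 20.0 kcal/mol for the barrier in electronic energy with zero-point energy above the complex of the two partners at ωB97M-V/def2-TZVP//B3LYP-D3(BJ)/def2-SVP in the gas phase was 5.6 kcal/mol too low.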